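Take the bonds to be made and broken in `c1cc(/[N:7]=[CH:1]/[CH:6]=[N+:5]=[N-:3])co1>>c1cc(-[n:7]2[n:3][n:5][cH:6][cH:1]2)co1`: N7-N3 forms, and none breaks. The step drawn here, read from left to right, is a ring closure of an alpha-diazoimine to a 1,2,3-triazole. What do you have in the reactant? You have an open chain of five atoms, N7, C1, C6, N5 and N3, with a furan ring on N7. That furan is a five-membered ring with one oxygen. N7 is the imine nitrogen, double-bonded to C1. C1 bears one hydrogen and is joined by a single bond to C6. C6 also bears one hydrogen and is double-bonded to N5, which has a formal positive charge. N3 stands at the end of the chain, is bound to N5 alone and has a formal negative charge. What is new in the product? You now have a five-membered ring of three nitrogens and two carbons, closed by the new bond N7-N3. N7-C1 and C6-N5 drop to single bonds, and C1-C6 gains double-bond character. N7 now bears N3, C1 and the furan ring, and the formal charges are gone. Barriers from the minimum at the reactant end of the path, in electronic energy, in the gas phase, on geometries optimised at B3LYP-D3(BJ)/def2-SVP. 12.7 kcal/mol at M06-2X/def2-TZVP, 9.9 kcal/mol at ωB97M-V/def2-TZVP: this step's barrier moves by -2.8 kcal/mol between the two. Its class, 35 steps computed alike, has a median of -2.2 kcal/mol for that change, with eight of ten from -2.4 kcal/mol to -2.2 kcal/mol: this step lies under the lower end of that span. To estimate the barrier at ωB97M-V/def2-TZVP of a next step computed alike, take its barrier at M06-2X/def2-TZVP, add the median of the class and keep 0.2 kcal/mol as allowance; eight of ten or more of the counted steps lay inside. Left as it stands, this step's 12.7 kcal/mol at M06-2X/def2-TZVP lies 2.8 kcal/mol from its barrier at ωB97M-V/def2-TZVP; adding the median gives 10.5 kcal/mol and leaves 0.6 kcal/mol: outside the allowance. The 35 steps counted do not include this step.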